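`O=[C:9]1[CH2:7][CH:1]=[CH:6][CH2:8][O:4]1>>O=[C:9]=[O:4].[CH2:7]=[CH:1][CH:6]=[CH2:8]`

`O=[C:9]1[CH2:7][C:1](c2ccco2)=[CH:6][CH2:8][O:4]1>>O=[C:9]=[O:4].c1coc([C:1](=[CH2:7])[CH:6]=[CH2:8])c1`

Each of the two reactions drawn here, read from left to right, is a retro-hetero-Diels-Alder loss of carbon dioxide from a 3,6-dihydro-2-pyranone to a diene.

The single change between the two structures stands on C1: the hydrogen member bears a hydrogen atom there, the 2-furyl member a 2-furyl group, a furan ring bonded through the carbon next to its oxygen. Each reactant is a six-membered cyclic ester. Round the ring, the carbonyl carbon C9 is bonded to the methylene carbon C7, C7 to the alkene carbon C1, C1 through the double bond to C6, C6 to the methylene carbon C8, C8 to the ring oxygen O4, and O4 back to C9. In both members C7-C9 and C8-O4 break, and no new bond between separate atoms forms. C7-C1 and C6-C8 rise to double bonds, C1-C6 drops to a single bond, and O4-C9 rises to a double bond. C1 stands in neither breaking bond; it is next to C7, one end of C7-C9. The products of both members are carbon dioxide, built from C9, O4 and the carbonyl oxygen, and a diene with the chain C7, C1, C6, C8: butadiene for the hydrogen member, and for the 2-furyl member the same chain with the 2-furyl group on the inner carbon C1.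

Every barrier below is an electronic energy in the gas phase; the geometries come from B3LYP-D3(BJ)/def2-SVP for both levels; for either member a barrier is the height above the reactant at its lowest located minimum; which barrier is the lower is said only for gaps over 1.0 kcal/mol.

At M06-2X/def2-TZVP one finds a barrier of 46.8 kcal/mol for the hydrogen member and of 45.1 kcal/mol for the 2-furyl member; between the two lies a gap of 1.7 kcal/mol, the 2-furyl member being the lower.

The barriers at ωB97M-V/def2-TZVP are 45.4 kcal/mol for the hydrogen member and 43.4 kcal/mol for the 2-furyl member: the two lie 2.0 kcal/mol apart, and the 2-furyl member has the lower barrier.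

From M06-2X/def2-TZVP to ωB97M-V/def2-TZVP the hydrogen member's barrier moves by -1.4 kcal/mol and the 2-furyl member's by -1.7 kcal/mol: the gap (the 2-furyl member's barrier less the hydrogen member's) goes from -1.7 kcal/mol to -2.0 kcal/mol and so moves by 0.3 kcal/mol.

With 387 pairs of 306 reactions of this class counted, the same change of level moves a barrier by 1.5 kcal/mol in the median and a pair's gap by 0.2 kcal/mol, sizes without sign; eight of ten gaps move by 0.4 kcal/mol or less; the order that is called at M06-2X/def2-TZVP, in 255 pairs, stands at ωB97M-V/def2-TZVP in 243, is turned round in none and is too close to call in 12; this pair is among those counted.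

With a further pair of the class in view, the gap at ωB97M-V/def2-TZVP is estimated as the gap at M06-2X/def2-TZVP, plus or minus 0.4 kcal/mol in eight cases of ten; the barriers themselves move at least twice as far: 1.5 kcal/mol in the median against 0.2 kcal/mol; what is counted is what the change of level does to a pair's gap, not the error of either level.

For this pair the gap's move is 0.3 kcal/mol: within the 0.4 kcal/mol that covers eight cases of ten; the order of the two holds, with the 2-furyl member the lower at M06-2X/def2-TZVP as at ωB97M-V/def2-TZVP.

How often such an estimate holds was counted on some computed cases of the class; for further cases it may hold less often.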